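`C/[N:7]=[N+:2](\C)[N-:6]c1cc(F)cc(F)c1.Br[C:3]#[CH:9]`

The bonds that have to be made or changed are N7-C3, N6-C9, N7-N2 and C3-C9, all labelled in `C/[N:7]=[N+:2](\C)[N-:6]c1cc(F)cc(F)c1.Br[C:3]#[CH:9]>>C[N:7]1[N:2](C)[N:6](c2cc(F)cc(F)c2)[CH:9]=[C:3]1Br`. The step drawn here, read from left to right, is a 1,3-dipolar cycloaddition of an azimine to an alkyne. The azimine, `C/[N:7]=[N+:2](\C)[N-:6]c1cc(F)cc(F)c1`, is an open chain of three nitrogen atoms. N7, at one end of the chain, bears a methyl group and is doubly bonded to the central N2. N2 bears a second methyl group and carries the formal positive charge. N6, at the other end, is singly bonded to N2, carries the formal negative charge and bears a phenyl ring with fluorine at both meta positions. The alkyne, `[CH:9]#[C:3]Br`, has two carbon atoms joined by a triple bond: C3 bears bromine and C9 bears hydrogen. The two end atoms of the nitrogen chain are the ones that take up the two carbons. N7 bonds to the bromine-bearing C3, so the new bond N7-C3 forms. N6 bonds to the hydrogen-bearing C9, so the new bond N6-C9 forms. Two bonds form, and no bond is drawn as breaking. N7-N2 drops to a single bond, and C3-C9 drops to a double bond. N2-N6 is drawn as a single bond on both sides of the arrow. What is new in the product, `C[N:7]1[C:3](Br)=[CH:9][N:6](c2cc(F)cc(F)c2)[N:2]1C`, is a five-membered ring of three nitrogen atoms and two carbon atoms, with no formal charge on any atom as drawn. N2 now bears three single bonds, to N7, to N6 and to its methyl group. The geometries come from B3LYP-D3(BJ)/def2-SVP; the barriers, electronic energies in the gas phase, count from the separated molecules. +3.7 kcal/mol: by so much this step's barrier moves from B3LYP-D3(BJ)/def2-SVP, 11.1 kcal/mol, to ωB97M-V/def2-TZVP, 14.8 kcal/mol. Of its class 255 steps are computed alike: for them that move has a median of +6.0 kcal/mol, and eight of ten lie between +3.8 kcal/mol and +7.3 kcal/mol: this step lies under the lower end of that span. A next step of this class computed alike: its barrier at B3LYP-D3(BJ)/def2-SVP plus the class's median, give or take 2.2 kcal/mol, is what to expect at ωB97M-V/def2-TZVP: it held in eight of ten or more of these steps. Tried on this step: 17.1 kcal/mol expected, 14.8 kcal/mol found at ωB97M-V/def2-TZVP: off by 2.3 kcal/mol, outside the allowance.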